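The question is which bonds change in `C1COC(C[C:4]#[CH:3])O1.C[S:2][OH:7]>>C[S@@:2](/[CH:3]=[CH:4]/CC1OCCO1)=[O:7]`, where the transition state lies and how high the barrier is.

Two bonds have to be made, C4-H7 and C3-S2, and one has to be broken, O7-H7. In `C[S:2][OH:7]`, H7 is bonded to O7, and O7 to S2, which also carries a methyl group. In `[CH:3]#[C:4]CC1OCCO1`, C3 and C4 are joined by a triple bond, and C3 is the end of the chain, with one hydrogen of its own. A methylene group links C4 to the ring. The ring has five members, two of them oxygen atoms, and is drawn alike on both sides.

In `C[S@:2](=[O:7])/[CH:3]=[CH:4]/CC1OCCO1`, S2 is bonded to C3, the former H7 is bonded to C4, and C4-C3 is drawn as a double bond. O7 is bonded to S2 alone, and S2-O7, formerly a single bond, is drawn as a double bond. As drawn, S2 and H7 lie on the same side of the C4-C3 double bond, and the methylene group lies opposite S2. So the two new bonds go to neighbouring carbon atoms, the two atoms of the former triple bond. As drawn, from left to right, this step is a syn addition of a sulfenic acid to an alkyne over five centres, giving the vinyl sulfoxide.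

What the calculation has to settle is how these bonds change along the path and what the climb costs. One convention comes in here: unless the sentence names something else, read every energy as electronic energy at B3LYP-D3(BJ)/def2-SVP in the gas phase and every barrier as measured from the complex of the two partners. Bond orders are Wiberg bond orders in the IAO basis and charges are IAO charges.

The atoms to watch are H7, O7, C4, S2 and C3: at 2% of the stretch of the path in which the bonds change, the electronic energy at B3LYP-D3(BJ)/def2-SVP in the gas phase is 9.7 kcal/mol above the complex of the two partners, with C4-H7 at 2.00 Å (bond order 0.06), C3-S2 at 2.75 Å (0.08), O7-H7 at 0.99 Å (0.79).

Where does the transition state lie? The transition state comes at 43% of the stretch of the path in which the bonds change. In the calculation the climb to that saddle point comes to a barrier of 21.0 kcal/mol at B3LYP-D3(BJ)/def2-SVP in the gas phase, in electronic energy, above the complex of the two partners, and next to it stands a barrier of 23.8 kcal/mol at ωB97M-V/def2-TZVP//B3LYP-D3(BJ)/def2-SVP in the gas phase, in electronic energy, above the complex of the two partners.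

How far have the bonds changed at that saddle point? The three forming and breaking bonds have made 41% of their change in bond order at the transition state, on average: by that measure (under 40% early, over 60% late) it is central; where it lies on the way, in per cent of the stretch, is another measure.

Do O7-H7 and C4-H7 change together or one after the other? Along the path O7-H7 and C4-H7 change together. And how do these two bonds stand against each other at the transition state? O7-H7 and C4-H7 are about equally far along at the transition state. Along the path the bonds change in one stage.

By what point of the stretch has C3-S2 come midway? C3-S2 has made half of its change by 44% of the stretch of the path in which the bonds change.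

Now take C4-H7, C3-S2 and O7-H7 again: at 75% of the stretch of the path in which the bonds change, the electronic energy at B3LYP-D3(BJ)/def2-SVP in the gas phase is 2.1 kcal/mol above the complex of the two partners, with C4-H7 at 1.11 Å (bond order 0.81), C3-S2 at 2.02 Å (0.75), O7-H7 at 1.74 Å (0.09).

The path goes on beyond the point at 75% of that stretch: the energy there is still 15.4 kcal/mol above the minimum at the product end of the path. For the step as drawn, the calculation finds a -13.3 kcal/mol reaction energy at B3LYP-D3(BJ)/def2-SVP in the gas phase, in electronic energy, between the minima at the two ends of the path. A basis as small as def2-SVP describes oxidised sulfur poorly. On the same geometries the more reliable ωB97M-V/def2-TZVP gives this step a reaction energy of -21.5 kcal/mol.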